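`N#C[C:7]1(C#N)[CH2:6][N:3]1c1c(F)c(F)c(F)c(F)c1F>>N#C[C-:7](C#N)[N+:3](c1c(F)c(F)c(F)c(F)c1F)=[CH2:6]`

`N#Cc1ccc([N:3]2[CH2:6][C:7]2(C#N)C#N)cc1>>N#Cc1ccc([N+:3](=[CH2:6])[C-:7](C#N)C#N)cc1`

The two reactions drawn here belong to one class: read from left to right, each is a ring opening of an aziridine to an azomethine ylide.

The pentafluorophenyl member and the 4-cyanophenyl member differ in one group, the substituent on N3; the rest of the two drawings is identical. In the pentafluorophenyl member, N3 carries a benzene ring with fluorine on each of the five carbons that are not attached to the nitrogen. In the 4-cyanophenyl member, N3 carries a benzene ring with one cyano group, on the carbon opposite the point of attachment. Each reactant is an aziridine, a three-membered ring of one nitrogen and two carbons. The ring atoms here are N3, C6 and C7: C6 is a methylene carbon, and C7 bears two cyano groups. In each reaction the ring bond C7-C6 breaks, and no new bond forms between atoms that were unconnected. N3-C6 rises to a double bond, while N3 stays singly bonded to C7. The varied group therefore stands directly on N3, an end of the new double bond and the neighbour of both C6 and C7, the two atoms of the breaking bond. Each product is an azomethine ylide, an open chain in which a methylene end, C6, is doubly bonded to N3. N3 carries a formal positive charge, and C7 carries a formal negative charge.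

The numbers compared are barriers at B3LYP-D3(BJ)/def2-SVP in the gas phase; a barrier means, for both members, the height above the reactant at its lowest located minimum; one set of geometries, from B3LYP-D3(BJ)/def2-SVP, serves both kinds of energy, and the harmonic frequencies come from there too; gaps of 1.0 kcal/mol or less are left uncalled; 298.15 K and 1 atm, ideal gas, are the conditions of the free energies.

In electronic energy, the pentafluorophenyl member has a barrier of 29.2 kcal/mol and the 4-cyanophenyl member one of 25.1 kcal/mol; between the two lies a gap of 4.1 kcal/mol, the 4-cyanophenyl member being the lower.

For the pentafluorophenyl member the barrier in free energy is 26.9 kcal/mol, for the 4-cyanophenyl member it is 23.4 kcal/mol; the 4-cyanophenyl member's is the lower by 3.5 kcal/mol.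

The barriers move by -2.3 kcal/mol for the pentafluorophenyl member and by -1.7 kcal/mol for the 4-cyanophenyl member between electronic energy and free energy; the gap, the 4-cyanophenyl member's barrier less the pentafluorophenyl member's, goes from -4.1 kcal/mol to -3.5 kcal/mol: a move of 0.6 kcal/mol.

Among 90 counted pairs that 50 reactions of the class form, barriers move by 1.6 kcal/mol in the median, gaps by 0.1 kcal/mol, each taken without its sign; in eight of ten pairs the gap moves by 0.2 kcal/mol at most; where the gap is called in electronic energy, in 16 pairs, the order holds in free energy in 14, turns in none and is too close to call in 2; this pair is among those counted.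

Where a further pair of the class comes in, what the gap is in electronic energy serves as the estimate in free energy, and 0.2 kcal/mol is what eight of ten keep within; the barriers themselves move at least twice as far: 1.6 kcal/mol in the median against 0.1 kcal/mol; the 0.2 kcal/mol comes from the spread of the gaps' moves and holds nothing of the error of the harmonic treatment.

This pair's own move of the gap, 0.6 kcal/mol, lies beyond the 0.2 kcal/mol of eight in ten; and the order stands: the lower barrier is the 4-cyanophenyl member's in electronic energy and in free energy.

How often such an estimate holds was counted on some computed cases of the class; for further cases it may hold less often.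

With the geometries unchanged, a better level, ωB97M-V/def2-TZVP, gives electronic barriers of 38.5 kcal/mol for the pentafluorophenyl member and 33.5 kcal/mol for the 4-cyanophenyl member.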